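`OC[C:4]#[C:3][CH2:9][OH:1]`

The bonds of this step change within a ring of three atoms at the saddle point: O1, C9 and H9. In the starting diol `OC[C:4]#[C:3][CH2:9][OH:1]`, C9 is a methylene carbon that carries the hydroxyl oxygen O1 and the hydrogen H9, and it is joined to the alkyne carbon C3. Within the ring, C9-H9 breaks, O1-C9 breaks, and O1-H9 forms, so that both atoms leave the same carbon as one molecule of water, `[OH2:1]`. What remains is `OC[C-:4]=[C:3]=[CH+:9]`, drawn with a positive formal charge on C9 and a negative one on C4; the other hydroxymethyl group, attached to C4, is unchanged in the drawn structures.

The saddle point and the minima on either side of it were optimised at B3LYP-D3(BJ)/def2-SVP, and each of the other levels discussed below enters as a single point on those geometries. Two questions are open for this case. How high is the barrier to this loss of water from a single carbon? And by how much does the number move when the level is changed while the geometries are kept?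

A convention is needed before any energy is quoted: the level is B3LYP-D3(BJ)/def2-SVP in the gas phase and the energies are given in electronic energy, unless something else is named; a barrier is counted from the minimum at the reactant end of the path. For the barrier the calculation gives the following account: on the geometries optimised at B3LYP-D3(BJ)/def2-SVP, the saddle point's and those of the minima on both sides, the barrier in electronic energy above the minimum at the reactant end of the path in the gas phase comes to 72.0 kcal/mol at B3LYP-D3(BJ)/def2-SVP, 72.1 kcal/mol at B3LYP/def2-SVP, 80.3 kcal/mol at M06-2X/def2-TZVP and 77.0 kcal/mol at ωB97M-V/def2-TZVP.

The reaction energies can be followed through the same levels. At the geometry's own level the calculation gives a reaction energy of 67.2 kcal/mol in electronic energy between the minima at the two ends of the path at B3LYP-D3(BJ)/def2-SVP in the gas phase. With the dispersion term left out it gives a reaction energy of 67.2 kcal/mol in electronic energy between the minima at the two ends of the path at B3LYP/def2-SVP//B3LYP-D3(BJ)/def2-SVP in the gas phase. The next level yields a reaction energy of 73.5 kcal/mol in electronic energy between the minima at the two ends of the path at M06-2X/def2-TZVP//B3LYP-D3(BJ)/def2-SVP in the gas phase. The last of the four yields a reaction energy of 69.9 kcal/mol in electronic energy between the minima at the two ends of the path at ωB97M-V/def2-TZVP//B3LYP-D3(BJ)/def2-SVP in the gas phase.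

There remain the shifts of the barrier against the level of the geometries, taken in the same order. As for the dispersion term, at B3LYP-D3(BJ)/def2-SVP, in electronic energy, the D3(BJ) dispersion term moves the barrier, counted from the minimum at the reactant end of the path, by 0.2 kcal/mol, which counts as about the same. For the second comparison, the calculation finds that, set against B3LYP-D3(BJ)/def2-SVP, M06-2X/def2-TZVP//B3LYP-D3(BJ)/def2-SVP raises the barrier, counted from the minimum at the reactant end of the path, by 8.3 kcal/mol, both in electronic energy in the gas phase. For the third, it finds that, set against B3LYP-D3(BJ)/def2-SVP, ωB97M-V/def2-TZVP//B3LYP-D3(BJ)/def2-SVP raises the barrier, counted from the minimum at the reactant end of the path, by 5.0 kcal/mol, both in electronic energy in the gas phase.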